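The forecaster pictured a five-membered ring ketone that should shed its carbonyl carbon along with the oxygen. As drawn, from left to right, this step is a cheletropic loss of carbon monoxide from a cyclic ketone to a diene. I read the drawing before anything else. The reactant is `C[C:4]1=[CH:7][CH2:6][C:2](=[O:1])[C@H:5]1C`. The drawn ring has five atoms. Going round it, I meet C2, C5, C4, C7 and C6. C2 carries O1 as the carbonyl. C5 bears a methyl group and one hydrogen. C4 bears the second methyl group and is doubly bonded to C7. C6 is a methylene. Two bonds break: C6-C2 and C5-C2. None forms. What remains of the ring is the chain of C6, C7, C4 and C5, drawn as the diene `C=C/C(C)=C/C`. C2 and O1 leave as `[C-]#[O+]`.

Now I follow the forecaster's reasoning and keep it apart from the numbers. The forecaster reasoned that both bonds must stretch before the diene and the carbon-oxygen triple bond pay anything back. It thought the two methyl groups and the conjugation they feed should lower the barrier against the unsubstituted parent. The forecaster judged that diene conjugation would not fully make up for the two lost bonds, so the transition state should stand late. It expected any partial radical or cationic character on C5 to be stabilised by its methyl group and the adjacent alkene. It mistakenly expected no such help at C6, a bare methylene next to C7, though C6 adjoins the same alkene and lacks only the methyl group. So it expected C5-C2 to be the longer bond at the transition state, while it expected C6-C2 to be the shorter one.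

I turn to the calculation and take the lengths one bond at a time. Start with C6-C2. The path opens with a C6-C2 distance of 1.53 Å at the reactant end of the path. Following it along, I arrive at a C6-C2 distance of 2.13 Å at the transition state. The forecast of 2.05 Å for C6-C2 came out 0.08 Å too short, which counts as a hit. Then C5-C2. The path opens with a C5-C2 distance of 1.54 Å at the reactant end of the path. Following this one, I arrive at a C5-C2 distance of 2.11 Å at the transition state. The forecast of 2.25 Å for C5-C2 came out 0.14 Å too long, which counts as a hit. Setting the two side by side, C6-C2 at the transition state, 2.13 Å, and C5-C2, 2.11 Å, are about the same.

Now the bonding. Bond orders are Wiberg bond orders in the IAO basis and charges are IAO charges, at B3LYP-D3(BJ)/def2-SVP. I take the breaking pair. The bond order of C6-C2 at the transition state, 0.40, and that of C5-C2, 0.40, are about the same. I track the pair along the whole path. Along the path C6-C2 and C5-C2 change together. I commit to the profile as well. The path runs in one stage. The four carbons of the diene are my next stop. The transition state holds a C6-C7 bond order of 1.43 at the transition state and a C4-C5 bond order of 1.36, beside a C7-C4 bond order of 1.40. On the departing fragment I find a C2-O1 bond order of 2.24. I compare C2 at the reactant end of the path and at the transition state. The path opens with C2 with a charge of 0.39 e at the reactant end of the path, and it moves on to C2 with a charge of 0.19 e at the transition state.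

How far has the step come at its summit? Each breaking bond gets its own figure. C6-C2 stands at 59% of its change in bond order, and C5-C2 stands at 58% of its change in bond order. Setting the two figures against each other, at the transition state, C6-C2 and C5-C2 are about equally far along. One figure serves for the pair: on average the two breaking bonds stand at 58% of their change in bond order at the transition state. The blind forecast that the transition state would be late does not hold: this is a central transition state.

One question remains, and it is the height. Barriers are counted from the reactant at its lowest located minimum; unless something else is named they are given in electronic energy, in the gas phase, at ωB97M-V/def2-TZVP//B3LYP-D3(BJ)/def2-SVP. I commit to the whole step now: it comes with a reaction energy in electronic energy between the separate, relaxed molecules of the two sides at ωB97M-V/def2-TZVP//B3LYP-D3(BJ)/def2-SVP in the gas phase that comes to 25.2 kcal/mol. Next I check the effect of a surrounding medium. Going from the gas phase to the SMD (solvation model based on density) continuum model of toluene at B3LYP-D3(BJ)/def2-SVP, in electronic energy, raises the barrier, counted from the reactant at its lowest located minimum, by 2.5 kcal/mol. My other check keeps the same model and changes the medium. Going from the gas phase to the SMD (solvation model based on density) continuum model of acetonitrile at B3LYP-D3(BJ)/def2-SVP, in electronic energy, raises the barrier, counted from the reactant at its lowest located minimum, by 3.2 kcal/mol. I now line up the barrier across the methods. On the geometries optimised at B3LYP-D3(BJ)/def2-SVP, the saddle point's and those of the minima on both sides, the barrier in electronic energy above the reactant at its lowest located minimum in the gas phase comes to 53.1 kcal/mol at B3LYP-D3(BJ)/def2-SVP, 51.4 kcal/mol at B3LYP-D3(BJ)/6-31G(d), 49.5 kcal/mol at B3LYP-D3(BJ)/def2-TZVP, 57.8 kcal/mol at ωB97X-D/def2-TZVP and 55.9 kcal/mol at ωB97M-V/def2-TZVP. The blind forecast of 45.0 kcal/mol for the barrier in electronic energy above the reactant at its lowest located minimum at ωB97M-V/def2-TZVP//B3LYP-D3(BJ)/def2-SVP in the gas phase came out 10.9 kcal/mol too low.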